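Let us write the step on the board and read the bonds off it: `CC(C)(C)[C:1]1=[CH:8][CH2:6][S:5][CH:3]=[CH:2]1>>CC(C)(C)/[C:1]([CH:8]=[CH2:6])=[CH:2]/[CH:3]=[S:5]`. S5-C6 breaks, and no new bond forms between atoms that were apart. Around the ring the drawing rearranges: S5-C3 rises to a double bond, C6-C8 rises to a double bond and C1-C2 rises to a double bond, while C8-C1 drops to a single bond and C2-C3 drops to a single bond. The ring as drawn has six atoms, C1, C8, C6, S5, C3 and C2, and C6 is its saturated carbon. The tert-butyl group stays on C1.

The step drawn here, read from left to right, is a six-electron ring opening of a 2H-thiopyran, in which the bond from sulfur to the saturated ring carbon breaks, to an open-chain thiocarbonyl compound with a cis middle double bond.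

We have several things to ask of this one saddle point. How high does it stand? From which point on the path do we count that height? What becomes of the number when the geometries stay and the level of theory changes? And where does the step end on the energy scale?

We fix the convention now: energies are given in electronic energy at ωB97M-V/def2-TZVP//B3LYP-D3(BJ)/def2-SVP in the gas phase and a barrier is counted from the reactant at its lowest located minimum, unless something else is named. The saddle point comes out at a 32.2 kcal/mol barrier in electronic energy above the reactant at its lowest located minimum at ωB97M-V/def2-TZVP//B3LYP-D3(BJ)/def2-SVP in the gas phase.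

Now the starting point. We have one molecule here, with no separated partners to count from, and the reactant end of the path is a minimum of its own. Counting from that minimum, the calculation has a 32.2 kcal/mol barrier in electronic energy above the minimum at the reactant end of the path at ωB97M-V/def2-TZVP//B3LYP-D3(BJ)/def2-SVP in the gas phase.

Next we leave every structure where it stands and change only the way the energy is evaluated. With the saddle point and the minima on both sides kept as optimised at B3LYP-D3(BJ)/def2-SVP, the barrier in electronic energy above the reactant at its lowest located minimum in the gas phase comes to 24.6 kcal/mol at B3LYP-D3(BJ)/def2-SVP, 25.0 kcal/mol at B3LYP-D3(BJ)/def2-TZVP, 30.1 kcal/mol at M06-2X/6-311+G(d,p), 31.4 kcal/mol at ωB97X-D/def2-TZVP and 32.2 kcal/mol at ωB97M-V/def2-TZVP.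

We take these one at a time, each against the level that produced the geometries. From B3LYP-D3(BJ)/def2-SVP to B3LYP-D3(BJ)/def2-TZVP//B3LYP-D3(BJ)/def2-SVP the barrier, counted from the reactant at its lowest located minimum, moves by 0.4 kcal/mol: the two values count as about the same; both barriers are in electronic energy in the gas phase. From B3LYP-D3(BJ)/def2-SVP to M06-2X/6-311+G(d,p)//B3LYP-D3(BJ)/def2-SVP the barrier, counted from the reactant at its lowest located minimum, rises by 5.5 kcal/mol; both barriers are in electronic energy in the gas phase. From B3LYP-D3(BJ)/def2-SVP to ωB97X-D/def2-TZVP//B3LYP-D3(BJ)/def2-SVP the barrier, counted from the reactant at its lowest located minimum, rises by 6.8 kcal/mol; both barriers are in electronic energy in the gas phase.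

That brings us to the far end of the path, the open chain `[CH2:6]=[CH:8]/[C:1](=[CH:2]\[CH:3]=[S:5])C(C)(C)C`, with S5 at one end and C6 at the other. The step comes with a reaction energy that comes to 22.2 kcal/mol in electronic energy between the minima at the two ends of the path at B3LYP-D3(BJ)/def2-SVP in the gas phase. It also carries a reaction energy that comes to 27.4 kcal/mol in electronic energy between the minima at the two ends of the path at ωB97M-V/def2-TZVP//B3LYP-D3(BJ)/def2-SVP in the gas phase.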